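Start with what sits on the reacting atoms in `COCc1cccc([C:8]#[N+:6][S-:3])c1.Cl[C:7]#[CH:9]>>COCc1cccc(-[c:8]2[n:6][s:3][c:7](Cl)[cH:9]2)c1`. C8 carries a benzene ring, and that ring has a methoxymethyl group in the meta position. C8 is tied to N6, which bears a formal plus charge, and N6 is tied to S3, which bears a formal minus charge. On the alkyne, C7 carries the chlorine and C9 carries a hydrogen. Two new bonds form, C8-C9 and S3-C7. The product has a five-membered ring with nitrogen and sulfur side by side. The step drawn here, read from left to right, is a 1,3-dipolar cycloaddition of a nitrile sulfide to an alkyne.

The forecaster reasoned that the dipole was soft and high in energy, with a small gap between its frontier orbitals. The forecaster expected the chlorine to lower the empty orbital of the alkyne a little. That should help the interaction with the filled orbital of the dipole. The forecaster judged the methoxymethyl group too remote to matter much. The forecaster expected these points to keep the barrier down. The forecaster reasoned that two pi bonds would be traded for two sigma bonds and that the unstable dipole would be used up. It expected the new ring to add stabilisation of its own. The reaction energy should be strongly negative on those grounds.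

Now for the numbers. What follows is electronic energy at ωB97M-V/def2-TZVP on geometries from B3LYP-D3(BJ)/def2-SVP in the gas phase wherever nothing else is named, with each barrier counted from the separated molecules. For the climb to the saddle point, the calculation finds a 12.3 kcal/mol barrier in electronic energy above the separated molecules at ωB97M-V/def2-TZVP//B3LYP-D3(BJ)/def2-SVP in the gas phase. The blind forecast of 14.0 kcal/mol for the barrier in electronic energy above the separated molecules at ωB97M-V/def2-TZVP//B3LYP-D3(BJ)/def2-SVP in the gas phase came out 1.7 kcal/mol too high, which counts as a hit.

That is one way of quoting the climb. Zero-point energy is the first correction, and with it the same saddle point shows a 12.6 kcal/mol barrier in electronic energy with zero-point energy above the separated molecules at ωB97M-V/def2-TZVP//B3LYP-D3(BJ)/def2-SVP in the gas phase. Going from electronic energy to electronic energy with zero-point energy at B3LYP-D3(BJ)/def2-SVP in the gas phase moves the barrier, counted from the separated molecules, by 0.2 kcal/mol, which counts as about the same.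

The enthalpy of activation is the heat needed at constant pressure to bring the separated molecules to the saddle point, with their vibrations and thermal motion counted in. For that quantity the saddle point stands at a 12.2 kcal/mol barrier in enthalpy above the separated molecules at ωB97M-V/def2-TZVP//B3LYP-D3(BJ)/def2-SVP in the gas phase. Going from electronic energy to enthalpy at B3LYP-D3(BJ)/def2-SVP in the gas phase moves the barrier, counted from the separated molecules, by 0.1 kcal/mol, which counts as about the same.

Free energy is the next kind, and the harmonic treatment gives a 23.2 kcal/mol barrier in free energy (harmonic, 1 atm) above the separated molecules at ωB97M-V/def2-TZVP//B3LYP-D3(BJ)/def2-SVP in the gas phase. Going from electronic energy to free energy (harmonic, 1 atm) at B3LYP-D3(BJ)/def2-SVP in the gas phase raises the barrier, counted from the separated molecules, by 10.8 kcal/mol. Handling the low modes after Grimme gives a 23.9 kcal/mol barrier in free energy (low modes after Grimme, 1 atm) above the separated molecules at ωB97M-V/def2-TZVP//B3LYP-D3(BJ)/def2-SVP in the gas phase. Going from electronic energy to free energy (low modes after Grimme, 1 atm) at B3LYP-D3(BJ)/def2-SVP in the gas phase raises the barrier, counted from the separated molecules, by 11.6 kcal/mol. A change of standard state gives a 21.3 kcal/mol barrier in free energy (harmonic, 1 M) above the separated molecules at ωB97M-V/def2-TZVP//B3LYP-D3(BJ)/def2-SVP in the gas phase. The same change with the Grimme treatment gives a 22.0 kcal/mol barrier in free energy (low modes after Grimme, 1 M) above the separated molecules at ωB97M-V/def2-TZVP//B3LYP-D3(BJ)/def2-SVP in the gas phase.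

The method is the other thing to vary on the same structures. With the saddle point and the minima on both sides kept as optimised at B3LYP-D3(BJ)/def2-SVP, the barrier in electronic energy above the separated molecules in the gas phase comes to 8.5 kcal/mol at B3LYP-D3(BJ)/def2-SVP, 15.2 kcal/mol at B3LYP/6-31G(d), 12.6 kcal/mol at M06-2X/6-31G(d), 14.6 kcal/mol at ωB97X-D/def2-TZVP and 12.3 kcal/mol at ωB97M-V/def2-TZVP. Taking the geometry's own level as the reference, in electronic energy in the gas phase, the change from B3LYP-D3(BJ)/def2-SVP to B3LYP/6-31G(d)//B3LYP-D3(BJ)/def2-SVP raises the barrier, counted from the separated molecules, by 6.6 kcal/mol. Next in that comparison, in electronic energy in the gas phase, the change from B3LYP-D3(BJ)/def2-SVP to M06-2X/6-31G(d)//B3LYP-D3(BJ)/def2-SVP raises the barrier, counted from the separated molecules, by 4.0 kcal/mol. Closing that comparison, in electronic energy in the gas phase, the change from B3LYP-D3(BJ)/def2-SVP to ωB97X-D/def2-TZVP//B3LYP-D3(BJ)/def2-SVP raises the barrier, counted from the separated molecules, by 6.0 kcal/mol.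

Past the saddle point lies the product. The step ends with a reaction energy of -86.0 kcal/mol in electronic energy between the minima at the two ends of the path at ωB97M-V/def2-TZVP//B3LYP-D3(BJ)/def2-SVP in the gas phase. The path also carries a reaction energy of -78.2 kcal/mol in electronic energy between the minima at the two ends of the path at B3LYP-D3(BJ)/def2-SVP in the gas phase. The two sides come to a reaction energy of -90.6 kcal/mol in electronic energy between the separate, relaxed molecules of the two sides at ωB97M-V/def2-TZVP//B3LYP-D3(BJ)/def2-SVP in the gas phase. The blind forecast of -68.0 kcal/mol for the reaction energy in electronic energy between the separate, relaxed molecules of the two sides at ωB97M-V/def2-TZVP//B3LYP-D3(BJ)/def2-SVP in the gas phase came out 22.6 kcal/mol too high.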